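I begin with the drawing. `CN=[S@@]1(=O)C[C@@](C)(c2c(F)ccc(N(C[CH:9]=[CH2:5])C(=O)c3ccc(Cl)cn3)[c:7]2)N=C(N)C1(C)C>>CN=[S@@]1(=O)C[C@@](C)(c2c(F)ccc3[c:7]2[CH2:5][CH:9]CN3C(=O)c2ccc(Cl)cn2)N=C(N)C1(C)C`

C7 is a ring carbon of the arene, and it carries no hydrogen in the reactant. That makes it the radical centre. One neighbour of C7 bears the amide nitrogen. The other bears the quaternary carbon of the ring that holds sulfur. The next ring carbon along carries fluorine. The amide nitrogen also carries the carbonyl group of the chloropyridine and the allyl group. In that allyl group, C9 is the inner alkene carbon and C5 is the terminal methylene.

Now the bonds. C5-C7 forms. C5-C9 becomes a single bond. The open valence sits on C9 in the product, and the product has a new six-membered ring fused to the arene.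

This is a six-membered ring closure by an aryl radical onto an allyl group.

I have two questions on geometry. How close are C5 and C7 in the transition structure? How much has C5-C9 stretched there? I take the alkene of the reactant as my reference, with C5-C9 measuring 1.32 Å at the path's start. The transition state has C5-C7 measuring 2.24 Å at the saddle point and a C5-C9 distance of 1.36 Å in the transition state. The product has C5-C7 of length 1.53 Å in the path's last minimum and a C5-C9 distance of 1.49 Å at the end of the path.

What does this ring closure cost, and where does the step finish?

A neural network potential named OrbMol v2 gave energies and structures. Gas-phase free energy (low modes treated after Grimme, at 298 K and 1 atm) is meant, counted from the reactant-side minimum.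

The ring closure has a 10.0 kcal/mol barrier. The whole step carries a -27.2 kcal/mol reaction energy, between the path's two minima. The path was traced from a single initial conformer. The potential imitates ωB97M-V with def2-TZVPD.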